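Take the two carbonyl partners as drawn, `CN(O)[C:8](N)=[O:4]` and `NO[C:8](N)=[O:4]`, each meeting ethanol, `[CH3:2][CH2:9][OH:5]`. What do you see on C8? Both partners have an amino group there and a double bond to O4. The third group is the one change. The hydroxy(methyl)amino member joins it to C8 through nitrogen, and the aminooxy member joins it to C8 through oxygen.

Now read the step itself, here for the hydroxy(methyl)amino member: `CN(O)[C:8](N)=[O:4].[CH3:2][CH2:9][OH:5]>>[CH2:2]=[CH2:9].CN(O)[C:8](N)([OH:4])[OH:5]`. O5-C8 forms and H2-O4 forms, while C2-H2 breaks and C9-O5 breaks. C8-O4 drops to a single bond and C9-C2 rises to a double bond. The reacting atoms form a ring of six atoms at the transition state. You will notice that the varied group sits directly on C8, an atom that gains a bond.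

What would you guess from the structures alone? The forecaster reasoned that a nitrogen on C8 would donate its lone pair much more effectively than an oxygen. The forecaster argued that this nitrogen would make C8 less electrophilic and the carbonyl costlier to break. An oxygen on C8 should leave that carbon more willing to accept O5. The forecaster judged the attachment of O5 at C8 to be the more demanding event. The forecaster expected the aminooxy member to have the lower barrier and guessed a size for the gap.

Unless something else is named, an energy here is an electronic energy at ωB97M-V/def2-TZVP on geometries from B3LYP-D3(BJ)/def2-SVP in the gas phase, and a barrier is counted from the complex of the two partners. The blind forecast that the aminooxy member would have the lower barrier holds: the barrier in electronic energy above the complex of the two partners at ωB97M-V/def2-TZVP//B3LYP-D3(BJ)/def2-SVP in the gas phase for the aminooxy member, 75.1 kcal/mol, is lower than that for the hydroxy(methyl)amino member, 77.0 kcal/mol. As for the size of the gap, the blind forecast of 2.5 kcal/mol for the gap by which the aminooxy member would lie below the other, both barriers taken in electronic energy above the complex of the two partners at ωB97M-V/def2-TZVP//B3LYP-D3(BJ)/def2-SVP in the gas phase, came out 0.6 kcal/mol too large, which counts as a hit. In the calculation, the barrier in electronic energy above the complex of the two partners at ωB97M-V/def2-TZVP//B3LYP-D3(BJ)/def2-SVP in the gas phase of the aminooxy member lies 1.9 kcal/mol below that of the hydroxy(methyl)amino member.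

Now open up the two transition states. The bond orders are of Wiberg's kind, in the IAO basis and the charges are IAO charges, at B3LYP-D3(BJ)/def2-SVP. Where on the path do they sit? The transition state is central in both members. Across several measures, the two members are about the same in the mean share of their change in bond order that the four forming and breaking bonds have made, the charge on H2, the charge on C2 and the charge on C9, all at the transition state.

Start with the bond that reaches the atom carrying the group. How far has O5-C8 come in the hydroxy(methyl)amino member? O5-C8 is further along than H2-O4 at the transition state of the hydroxy(methyl)amino member, and at the transition state of the hydroxy(methyl)amino member, O5-C8 is further along than C2-H2. Over in the aminooxy member, turn to the two bonds that break: C9-O5 and C2-H2 are about equally far along at the transition state of the aminooxy member. How evenly do the bonds change overall? The synchronicity at the transition state of the hydroxy(methyl)amino member, 0.87, is smaller than that at the transition state of the aminooxy member, 0.95.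

Where does the step end? The reaction energy in electronic energy between the minima at the two ends of the path at ωB97M-V/def2-TZVP//B3LYP-D3(BJ)/def2-SVP in the gas phase for the aminooxy member, 24.3 kcal/mol, is lower than that for the hydroxy(methyl)amino member, 25.8 kcal/mol.

Next come the charges on C8 and O5, the two ends of the bond that forms. The charge on C8 at the transition state of the aminooxy member, 0.64 e, is more positive than that at the transition state of the hydroxy(methyl)amino member, 0.55 e. At the other end, the charge on O5 at the transition state of the hydroxy(methyl)amino member, -0.46 e, is more positive than that at the transition state of the aminooxy member, -0.52 e. Now look at the oxygen that takes up H2. The charge on O4 at the transition state of the hydroxy(methyl)amino member, -0.60 e, is more negative than that at the transition state of the aminooxy member, -0.55 e.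

Does the charge on O4 go along with the barrier here?

In this pair the lower barrier in electronic energy above the complex of the two partners at ωB97M-V/def2-TZVP//B3LYP-D3(BJ)/def2-SVP in the gas phase goes with the less negative charge on O4 at the transition state.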